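`c1cc(ccc1Oc1c2c(ncc1)NC(NC2)=O)CNC(=O)N(c1c(=O)n(cc(C(F)(F)F)[c:9]1)C)C[CH:8]=[CH2:3]`

A: Two bonds concern us, C3-C9 and C3-C8, in the step drawn as `c1cc(ccc1Oc1c2c(ncc1)NC(NC2)=O)CNC(=O)N(c1c(=O)n(cc(C(F)(F)F)[c:9]1)C)C[CH:8]=[CH2:3]>>C(F)(F)(c1[c:9]2[CH2:3][CH:8]CN(c2c(n(C)c1)=O)C(NCc1ccc(Oc2c3c(ncc2)NC(NC3)=O)cc1)=O)F`.

B: What changes in each?

A: C3-C9 forms, and C3-C8 becomes single. No bond is drawn as breaking.

B: Where is the unpaired electron drawn on each side?

A: In the reactant it sits on C9, a carbon of the pyridone ring. In the product it sits on C8, inside the new ring.

B: What stands next to C9?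

A: One ring neighbour carries the trifluoromethyl group. The other carries the urea nitrogen, and that nitrogen also bears the allyl group.

B: Which atoms of the allyl group react?

A: C3 is its methylene end, and C8 is the inner alkene carbon.

B: What do we call this step, then?

A: The drawing shows an attack of an aryl radical on an allyl group that closes a six-membered ring.

B: How far apart are C3 and C9 at the saddle, and what does the alkene look like there?

A: The computed structure has C3-C9 at 2.37 Å at the saddle point, alongside C3-C8 at 1.34 Å at the saddle.

B: And on either side of it?

A: The reactant has a C3-C8 separation of 1.33 Å at the reactant end. The product has C3-C8 measuring 1.49 Å at the product end, alongside C3-C9 at 1.51 Å at the path's end.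

B: How high is the barrier?

A: Barriers count from the path's first minimum, as gas-phase free energy (1 atm, 298 K, low modes treated after Grimme). Energies and structures come from OrbMol v2, a neural network potential. The climb comes out as a 1.7 kcal/mol barrier. The path was followed from a single initial conformer.

B: Where does the step finish?

A: The calculation places it at a -38.2 kcal/mol reaction energy, between the minima at either end. The potential imitates ωB97M-V in def2-TZVPD.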